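In `CC[C:5]#[N+:4][CH2-:3]` an ethyl group sits on C5, and C5 is joined by a triple bond to N4, which carries the formal positive charge. N4 also holds C3, a methylene end that carries the formal negative charge. C5 and C3 lie on either side of N4. In `COC[C:8]#[CH:1]` the triple bond runs between C1 and C8: C1 bears only a hydrogen, while C8 bears a methoxymethyl group. The whole step is drawn as `CC[C:5]#[N+:4][CH2-:3].COC[C:8]#[CH:1]>>CC[C:5]1=[N:4][CH2:3][C:8](COC)=[CH:1]1`. Two bonds form in that drawing, C5-C1 and C3-C8, and each joins an end of one partner to an end of the other. C1-C8 and C5-N4 each go from a triple to a double bond as drawn. The drawn product, `CC[C:5]1=[N:4][CH2:3][C:8](COC)=[CH:1]1`, holds a five-membered ring. In it the ethyl group remains on C5, the methoxymethyl group remains on C8, the hydrogen remains on C1, and C3 stands between N4 and C8 as a ring methylene.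

The step drawn here, read from left to right, is a 1,3-dipolar cycloaddition of a nitrile ylide to an alkyne.

For the figures that come, here the level is B3LYP-D3(BJ)/def2-SVP in the gas phase, energies are told in electronic energy and a barrier is measured from the complex of the two partners, save where something else is named. By bond order is meant the Wiberg bond order in the IAO basis. The drawing itself leaves open how the energy runs along the way and how far the new bonds have formed at its highest point.

The atoms to look at are C1 and C5, then C3 and C8, the ends of the two new bonds. At 25% of the stretch of the path in which the bonds change, the electronic energy at B3LYP-D3(BJ)/def2-SVP in the gas phase is 6.7 kcal/mol above the complex of the two partners, with C5-C1 at 2.46 Å (bond order 0.18), C3-C8 at 2.63 Å (0.15). Where does the transition state lie? The transition state is reached at 28% of the stretch of the path in which the bonds change. How high does it stand? The calculation assigns it a 6.8 kcal/mol barrier in electronic energy above the complex of the two partners at B3LYP-D3(BJ)/def2-SVP in the gas phase. Directly beside that figure stands an 8.6 kcal/mol barrier in electronic energy above the complex of the two partners at ωB97M-V/def2-TZVP//B3LYP-D3(BJ)/def2-SVP in the gas phase. How far have the two forming bonds come at the transition state? At the transition state the two forming bonds stand, on average, at 18% of their change in bond order; under 40% counts as early and over 60% as late, so it is early; the per cent of the stretch measures something else, the place on the way. Along the path the bonds change in one stage.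

C5-C1 and C3-C8 are the bonds to read again at the next point. At 74% of the stretch of the path in which the bonds change, the electronic energy at B3LYP-D3(BJ)/def2-SVP in the gas phase is 29.8 kcal/mol below the complex of the two partners, with C5-C1 at 1.93 Å (bond order 0.80), C3-C8 at 1.90 Å (0.80). The point at 74% of that stretch is not the path's end: its energy stands 62.0 kcal/mol above the minimum at the product end of the path. The calculation gives a reaction energy of -91.8 kcal/mol in electronic energy between the minima at the two ends of the path at B3LYP-D3(BJ)/def2-SVP in the gas phase.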